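The chain to look at is `C/[N:8]=[C:5](\O)[C:2](C)=[CH2:4]`. C4 is a terminal methylene carbon, doubly bonded to C2. C2 carries a methyl group and is singly bonded to C5. C5 bears a hydroxyl group and is doubly bonded to N8, and N8 carries a methyl group of its own. The product is `C[N:8]1[CH2:4][C:2](C)=[C:5]1O`, a ring of four atoms.

What must happen to the bonds? The two ends of the chain join: C4-N8 forms. C2-C4 drops to a single bond, C5-C2 rises to a double bond, and C5-N8 drops to a single bond. In the drawn structures no bond breaks outright, and the reacting atoms are the four atoms of the new ring.

What would one expect from the structures alone? The forecaster reasoned that a closure of the two chain ends with an inward shift of the double bonds should pass through a single transition state, so it expected no intermediate. The forecaster argued that the small ring gives up the conjugation of the open chain, so the closure should cost energy. The forecaster inferred that the transition state should then look like the ring, with the new bond to nitrogen mostly made. The forecaster judged that building a four-membered ring from an open chain should be costly in activation, and it guessed a value on that ground.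

Two conventions are needed for what comes next: unless something else is named, an energy here is an electronic energy at B3LYP-D3(BJ)/def2-SVP in the gas phase, and a barrier is counted from the minimum at the reactant end of the path, and the bond orders are of Wiberg's kind, in the IAO basis.

Where do the chain ends stand at the start of the stretch? The thing to look at is the distance from the methylene carbon to the nitrogen: at 3% of the stretch of the path in which the bonds change the electronic energy at B3LYP-D3(BJ)/def2-SVP in the gas phase is 31.1 kcal/mol above the minimum at the reactant end of the path, with C4-N8 at 2.37 Å (bond order 0.13).

Does anything interrupt the way to the ring? On the course of the path, the blind forecast that the path would run in one stage holds: the path runs in one stage.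

How high is the top? The calculation gives a 50.6 kcal/mol barrier in electronic energy above the minimum at the reactant end of the path at B3LYP-D3(BJ)/def2-SVP in the gas phase. A second level on the same geometry gives a 51.6 kcal/mol barrier in electronic energy above the minimum at the reactant end of the path at ωB97M-V/def2-TZVP//B3LYP-D3(BJ)/def2-SVP in the gas phase. Against the path's own value, the blind forecast of 45.0 kcal/mol for the barrier in electronic energy above the minimum at the reactant end of the path at B3LYP-D3(BJ)/def2-SVP in the gas phase came out 5.6 kcal/mol too low.

Where along the bond changes does that top lie? By the calculation, the transition state comes at 51% of the stretch of the path in which the bonds change. On its placement, the blind forecast that the transition state would be late does not hold: judged by how far the bond changes have come, the transition state is central.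

What remains is the product end, where the same contact between the methylene carbon and the nitrogen is the thing to read again. The calculation finds that at 100% of the stretch of the path in which the bonds change the electronic energy at B3LYP-D3(BJ)/def2-SVP in the gas phase is 33.2 kcal/mol above the minimum at the reactant end of the path, with C4-N8 at 1.60 Å (bond order 0.91).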